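I take the step as drawn: `c1ccc(-c2nc3c(N)nc[n:3]c3nc2-c2cc(O)ccc2)cc1O.C[CH2:9][Br:4]>>c1(-c2cccc(O)c2)c(nc2c(n1)[n+:3]([CH2:9]C)cnc2N)-c1cccc(c1)O.[Br-:4]`. The forecaster pictured one backside attack at C9 by the in-plane lone pair of N3. The drawing shows a substitution of halide by a pyridine-type ring nitrogen.

I read the structures before anything else. C9 is the methylene carbon of the bromoethane, bonded to a methyl group and to Br4. N3 is a ring nitrogen in the six-membered ring that carries the amino group. Two bonds change: N3-C9 forms and C9-Br4 breaks. The reactants are neutral. The products are a cation with positive N3 and a bromide anion.

Now the reasoning from the structures alone. The forecaster reasoned that a neutral pair would become an ion pair. It argued that only the substrate's own polarisability would stabilise the growing charge separation. So it expected a late transition state with much ionic character. The forecaster judged N3 a weakened nucleophile in an electron-poor fused system. It thought the amino group would push density toward N3 and offset part of that. It reasoned that the conjugated framework and the two hydroxyphenyl rings would spread the positive charge and lower the barrier. It assumed the methyl group on C9 would add a penalty and push the transition state later. The forecaster guessed one figure for the barrier. It expected the carbon-bromine bond to be stretched to carry the ionic character. It expected the forming N3-C9 bond to be fairly advanced too.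

I turn to the calculation. OrbMol v2 (a neural network potential) supplied both geometries and energies. Gas-phase electronic energy is meant, counted from the isolated molecules, unless said otherwise.

I ask about the height. The computation gives a barrier of 19.5 kcal/mol. The blind guess of 25.0 kcal/mol for the barrier turned out 5.5 kcal/mol too high. The path was traced from one starting conformer.

I commit to the bonds now. The charges and the Wiberg bond orders stem from GFN2-xTB. The two changing bonds show an N3-C9 bond order of 0.32 at the saddle point and a C9-Br4 bond order of 0.49. Around C9 I find an angle N3-C9-Br4 of 156° at the saddle point.

The breaking bond comes up. The optimised structures have a C9-Br4 length of 1.97 Å in the path's first minimum and C9-Br4 at 2.60 Å at the saddle point. The forecast of 2.55 Å for C9-Br4 lay 0.05 Å too short.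

One bond remains. I read N3-C9 at 1.50 Å at the path's end and N3-C9 at 2.04 Å at the saddle point. The guess of 2.05 Å for N3-C9 ended up 0.01 Å too long. The potential aims to copy ωB97M-V in def2-TZVPD.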